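`C[SiH:9](C)[O:2]/[CH:4]=[CH:8]\[CH:7]=[N:6]\c1ccoc1`

Notes to self, for rereading later. Start with what sits where on the left side. The silicon, Si9, carries two methyl groups and one hydrogen, and its fourth bond goes to O2. O2 is attached to C4, the start of a carbon chain of three atoms, C4, C8 and C7, with a double bond between C4 and C8. At the other end of that chain, C7 has a double bond to N6, and N6 carries a furan ring through a ring carbon that is not next to the ring oxygen. That furan has five ring atoms, four carbons and one oxygen.

The whole step as drawn: `C[SiH:9](C)[O:2]/[CH:4]=[CH:8]\[CH:7]=[N:6]\c1ccoc1>>C[SiH:9](C)[N:6](c1ccoc1)/[CH:7]=[CH:8]\[CH:4]=[O:2]`.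

Now compare the two sides. On the right, Si9 sits on N6, beside the furan ring, and C4 ends the chain as an aldehyde carbon. N6-Si9 forms and O2-Si9 breaks. C7-C8 rises to a double bond, and C4-O2 rises to a double bond. N6-C7 drops to a single bond, and C8-C4 drops to a single bond. Silicon stands on one end of the stretch O2, C4, C8, C7, N6 on the left and on the opposite end on the right.

The step drawn here, read from left to right, is a 1,5-shift of a silyl group from oxygen to nitrogen.

The saddle point and the minima on both sides were optimised at B3LYP-D3(BJ)/def2-SVP, and every other level here is a single point on those geometries. What does the barrier come to at the level of the geometry? How far does that number differ at the single-point levels? And what separates the two ends of the step? The level is B3LYP-D3(BJ)/def2-SVP in the gas phase and the energies are given in electronic energy, unless something else is named; a barrier is counted from the reactant at its lowest located minimum.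

Shifts come first, one level at a time. To begin, in electronic energy in the gas phase, the change from B3LYP-D3(BJ)/def2-SVP to B3LYP/6-31G(d)//B3LYP-D3(BJ)/def2-SVP raises the barrier, counted from the reactant at its lowest located minimum, by 1.2 kcal/mol. Next, in electronic energy in the gas phase, the change from B3LYP-D3(BJ)/def2-SVP to M06-2X/def2-TZVP//B3LYP-D3(BJ)/def2-SVP moves the barrier, counted from the reactant at its lowest located minimum, by 0.8 kcal/mol, which counts as about the same. Then, in electronic energy in the gas phase, the change from B3LYP-D3(BJ)/def2-SVP to ωB97X-D/def2-TZVP//B3LYP-D3(BJ)/def2-SVP moves the barrier, counted from the reactant at its lowest located minimum, by 0.7 kcal/mol, which counts as about the same.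

Now for the barriers themselves, which are the values to keep in these notes. With the saddle point and the minima on both sides kept as optimised at B3LYP-D3(BJ)/def2-SVP, the barrier in electronic energy above the reactant at its lowest located minimum in the gas phase comes to 6.8 kcal/mol at B3LYP-D3(BJ)/def2-SVP, 8.0 kcal/mol at B3LYP/6-31G(d), 7.8 kcal/mol at B3LYP-D3(BJ)/def2-TZVP, 7.6 kcal/mol at M06-2X/def2-TZVP and 7.5 kcal/mol at ωB97X-D/def2-TZVP.

The two ends of the step get their own paragraph. The calculation puts them at a reaction energy of 2.3 kcal/mol in electronic energy between the separate, relaxed molecules of the two sides at B3LYP-D3(BJ)/def2-SVP in the gas phase. In the same order of levels, next comes a reaction energy of 4.4 kcal/mol in electronic energy between the separate, relaxed molecules of the two sides at B3LYP/6-31G(d)//B3LYP-D3(BJ)/def2-SVP in the gas phase. Then comes a reaction energy of 3.6 kcal/mol in electronic energy between the separate, relaxed molecules of the two sides at B3LYP-D3(BJ)/def2-TZVP//B3LYP-D3(BJ)/def2-SVP in the gas phase. The remaining two entries for these ends are a reaction energy of 4.3 kcal/mol in electronic energy between the separate, relaxed molecules of the two sides at M06-2X/def2-TZVP//B3LYP-D3(BJ)/def2-SVP in the gas phase and a reaction energy of 2.8 kcal/mol in electronic energy between the separate, relaxed molecules of the two sides at ωB97X-D/def2-TZVP//B3LYP-D3(BJ)/def2-SVP in the gas phase.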